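`C[Si](C)(C)/[C:1]([C:5](C)=[O:9])=[C:8](\C)[CH3:2]`

Start with what you can read off the reactant. C1 carries the trimethylsilyl group and is double-bonded to C8. C8 carries two methyl groups, and one of them is C2, which holds the hydrogen H2. C1 is also joined to C5, the carbonyl carbon of an acetyl group, and the oxygen on C5 is O9. Now take the step as drawn: `C[Si](C)(C)/[C:1]([C:5](C)=[O:9])=[C:8](\C)[CH3:2]>>C[Si](C)(C)/[C:1](=[C:5](\C)[OH:9])[C:8](C)=[CH2:2]`. As drawn, from left to right, this step is a [1,5] sigmatropic shift of hydrogen from a methyl group, cis to the carbonyl group, to the oxygen of an enone or enal, giving a dienol.

So what moves? The H2-C2 bond breaks and the H2-O9 bond forms. C2-C8 rises to a double bond, and so does C1-C5. C8-C1 drops to a single bond, and so does C5-O9.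

How hard should that be from the structures alone? The forecaster mistakenly reasoned that the methyl carbon gets no charge stabilization as it gives up H2 (negative charge there is in fact stabilized by conjugation with the enone), and it thought that this supposed lack should make the climb hard. It reasoned that oxygen as the better acceptor of hydrogen should ease the climb compared with an all-carbon chain. The forecaster judged that the conjugated system would need little reorganization. And the far end of the step? The forecaster argued that a ketone should lie below its enol because the carbonyl double bond should be worth more than a carbon double bond plus the H2-O9 bond, a mistaken tally, since the ketone is favored only when its H2-C2 bond is counted too. It expected the conjugated diene and the silyl group on the enol carbon to temper that loss.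

What follows is electronic energy at ωB97M-V/def2-TZVP on geometries from B3LYP-D3(BJ)/def2-SVP in the gas phase, with each barrier counted from the reactant at its lowest located minimum, wherever nothing else is named. The calculation places the saddle point at a 30.4 kcal/mol barrier above the reactant at its lowest located minimum, in electronic energy at ωB97M-V/def2-TZVP//B3LYP-D3(BJ)/def2-SVP in the gas phase. The blind forecast of 38.0 kcal/mol for the barrier in electronic energy above the reactant at its lowest located minimum at ωB97M-V/def2-TZVP//B3LYP-D3(BJ)/def2-SVP in the gas phase came out 7.6 kcal/mol too high.

What does the zero-point correction make of this? The climb now stands at a 28.2 kcal/mol barrier above the reactant at its lowest located minimum, in electronic energy with zero-point energy at ωB97M-V/def2-TZVP//B3LYP-D3(BJ)/def2-SVP in the gas phase. Move on to the enthalpy and you have a 27.3 kcal/mol barrier above the reactant at its lowest located minimum, in enthalpy at ωB97M-V/def2-TZVP//B3LYP-D3(BJ)/def2-SVP in the gas phase.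

The free energy of activation is the gap in Gibbs free energy between the saddle point and the reactant, the quantity that enters the rate of the step. Your first figure for it is a 29.5 kcal/mol barrier above the reactant at its lowest located minimum, in free energy (harmonic, 1 atm) at ωB97M-V/def2-TZVP//B3LYP-D3(BJ)/def2-SVP in the gas phase. Switch the standard state and you have a 29.5 kcal/mol barrier above the reactant at its lowest located minimum, in free energy (harmonic, 1 M) at ωB97M-V/def2-TZVP//B3LYP-D3(BJ)/def2-SVP in the gas phase. And the low modes? Their treatment after Grimme gives a 29.2 kcal/mol barrier above the reactant at its lowest located minimum, in free energy (low modes after Grimme, 1 atm) at ωB97M-V/def2-TZVP//B3LYP-D3(BJ)/def2-SVP in the gas phase. The same treatment with the other standard state gives a 29.2 kcal/mol barrier above the reactant at its lowest located minimum, in free energy (low modes after Grimme, 1 M) at ωB97M-V/def2-TZVP//B3LYP-D3(BJ)/def2-SVP in the gas phase.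

Where does the step lead? The path ends in a 7.5 kcal/mol reaction energy between the minima at the two ends of the path, in electronic energy at ωB97M-V/def2-TZVP//B3LYP-D3(BJ)/def2-SVP in the gas phase. The calculation also reports an 8.0 kcal/mol reaction energy between the minima at the two ends of the path, in electronic energy at B3LYP-D3(BJ)/def2-SVP in the gas phase. The separate species show a 7.5 kcal/mol reaction energy between the reactant and the product, each at its lowest located minimum, in electronic energy at ωB97M-V/def2-TZVP//B3LYP-D3(BJ)/def2-SVP in the gas phase. The blind forecast of 10.0 kcal/mol for the reaction energy in electronic energy between the reactant and the product, each at its lowest located minimum at ωB97M-V/def2-TZVP//B3LYP-D3(BJ)/def2-SVP in the gas phase came out 2.5 kcal/mol too high.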